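Five reacting atoms form the ring at the transition state in which the bonds change, and the reaction as drawn carries a label on each of them: `N#CC[N:4]=[N+:9]=[N-:5].CS(=O)(=O)[C:1](C)=[CH2:8]>>CS(=O)(=O)[C@:1]1(C)[N:4](CC#N)[N:9]=[N:5][CH2:8]1`.

Which five atoms are they? Three come from the azide `N#CC[N:4]=[N+:9]=[N-:5]`: N4, which carries the cyanomethyl group, the central N9, and the terminal N5. Two come from the alkene `[CH2:8]=[C:1](C)S(C)(=O)=O`: C1, which carries a methyl group and a methylsulfonyl group, and C8, the methylene end of the carbon-carbon double bond. The cyano group and the sulfur with its two oxygens stand outside the ring.

Which end of the azide meets which end of the alkene? The drawn product `C[C@:1]1(S(C)(=O)=O)[CH2:8][N:5]=[N:9][N:4]1CC#N` settles this. N4, the nitrogen with the cyanomethyl group, is bonded to C1, the carbon with the methylsulfonyl group, and the terminal N5 is bonded to the methylene carbon C8.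

What does the new ring look like as drawn? Read around it from C1: a single bond to N4, a single bond to N9, a double bond from N9 to N5, a single bond to C8, and a single bond to C1 again. So the product is a five-membered ring with three neighbouring nitrogens and two carbons.

What happens to the formal charges? The azide is drawn with a formal plus charge on N9 and a formal minus charge on N5, and the product is drawn with neither.

What becomes of C1? In the alkene it is a doubly bonded carbon; in the product it bears four different groups, the methyl group, the methylsulfonyl group, N4 and C8, and the drawn product has one configuration at this stereocentre.

How high is the barrier to this ring closure?

Each number in a solvent rests on single points at the gas-phase geometries, in electronic energy at B3LYP-D3(BJ)/def2-SVP, and is set against the gas phase; the barrier is counted from the complex of the two partners; up to 0.5 kcal/mol counts as about the same.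

The calculation gives this cycloaddition a barrier of 17.2 kcal/mol in the gas phase.

Acetonitrile lowers the barrier by 0.3 kcal/mol in the conductor-like model and lowers it by 1.4 kcal/mol in SMD: the first counts as about the same as in the gas phase.

Toluene lowers the barrier by 0.2 kcal/mol in the conductor-like model and lowers it by 1.2 kcal/mol in SMD: the first counts as about the same as in the gas phase.

Between the two solvents in the conductor-like model the barrier differs by 0.1 kcal/mol, which counts as about the same.

By charge is meant the IAO charge.

The labelled atoms are the azide nitrogens N4, N9 and N5 and the alkene carbons C1 and C8: N4-C1 and N5-C8 form, and N4-N9 and C1-C8 drop to single bonds.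

The labelled atoms bear 0.25 e less charge, whatever its sign, at the transition state than at the reactant end of the path.

In every 100 steps computed alike whose labelled atoms bear over 0.10 e less charge, signs aside, at the transition state, acetonitrile in the conductor-like model lowers the barrier in 31, raises it in 33 and leaves it about the same in 36: this step belongs to the 36 with about the same barrier; in SMD acetonitrile lowers this step's barrier.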